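How much does the barrier of this step differ from one level of theory to another, if the saddle point stays the one we already have?

Let us begin with the drawing: `Br[C:2]([CH:6]=[CH2:5])=[CH2:3].O=[N+]([O-])c1cccc(C[CH:1]=[O:7])c1>>O=[N+]([O-])c1cccc(C[C@@H:1]2[CH2:5][CH:6]=[C:2](Br)[CH2:3][O:7]2)c1`

In the first molecule the bromine sits on C2, which carries C3 as a methylene end and is joined to C6, and C6 in turn carries the methylene end C5. In the second molecule C1 is an aldehyde carbon, doubly bonded to O7. Next to C1 stands a methylene group, and that group links it to a benzene ring with a nitro group in the meta position.

Comparing the two sides, C5-C1 forms and C3-O7 forms, two new bonds that close a six-membered ring holding one oxygen. C6-C2 rises to a double bond, C5-C6 drops to a single bond, C2-C3 drops to a single bond, and C1-O7 drops to a single bond. The bromine stays on C2.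

The step drawn here, read from left to right, is a hetero-Diels-Alder reaction of a diene with a heterodienophile.

The saddle point, an endo transition state whose reacting atoms form a ring of six atoms, was optimised at B3LYP-D3(BJ)/def2-SVP, and so were the minima on both sides. Every other level is a single point on those geometries. What does each of those levels do to the barrier? And how high is the barrier at each one?

For the energies from here on, what follows is electronic energy at B3LYP-D3(BJ)/def2-SVP in the gas phase, with each barrier counted from the separated molecules, wherever nothing else is named.

Take the shifts in turn. In electronic energy in the gas phase, the change from B3LYP-D3(BJ)/def2-SVP to B3LYP/6-31G(d)//B3LYP-D3(BJ)/def2-SVP raises the barrier, counted from the separated molecules, by 12.1 kcal/mol. The next single point uses the other basis set: in electronic energy in the gas phase, the change from B3LYP-D3(BJ)/def2-SVP to B3LYP/def2-SVP//B3LYP-D3(BJ)/def2-SVP raises the barrier, counted from the separated molecules, by 12.8 kcal/mol. A third level swaps only the basis set of the geometry's own level: in electronic energy in the gas phase, the change from B3LYP-D3(BJ)/def2-SVP to B3LYP-D3(BJ)/6-31G(d)//B3LYP-D3(BJ)/def2-SVP moves the barrier, counted from the separated molecules, by 0.7 kcal/mol: the two values count as about the same. Two other functionals remain. For the first of them, in electronic energy in the gas phase, the change from B3LYP-D3(BJ)/def2-SVP to PBE0-D3(BJ)/def2-TZVP//B3LYP-D3(BJ)/def2-SVP raises the barrier, counted from the separated molecules, by 2.3 kcal/mol. For the second, in electronic energy in the gas phase, the change from B3LYP-D3(BJ)/def2-SVP to ωB97X-D/def2-TZVP//B3LYP-D3(BJ)/def2-SVP raises the barrier, counted from the separated molecules, by 7.8 kcal/mol.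

What are the barriers themselves? With the geometry's own level at the head of the series, in the calculation the barrier in electronic energy above the separated molecules in the gas phase, always with the saddle point and the minima on both sides as optimised at B3LYP-D3(BJ)/def2-SVP, comes to 16.6 kcal/mol at B3LYP-D3(BJ)/def2-SVP, 28.7 kcal/mol at B3LYP/6-31G(d), 29.4 kcal/mol at B3LYP/def2-SVP, 15.9 kcal/mol at B3LYP-D3(BJ)/6-31G(d), 18.9 kcal/mol at PBE0-D3(BJ)/def2-TZVP and 24.4 kcal/mol at ωB97X-D/def2-TZVP.

Now the reaction energies, in the same order. The calculation gives a reaction energy of -30.1 kcal/mol at B3LYP-D3(BJ)/def2-SVP in the gas phase, in electronic energy, between the separate, relaxed molecules of the two sides. Next stand a reaction energy of -23.6 kcal/mol at B3LYP/6-31G(d)//B3LYP-D3(BJ)/def2-SVP in the gas phase, in electronic energy, between the separate, relaxed molecules of the two sides and a reaction energy of -23.3 kcal/mol at B3LYP/def2-SVP//B3LYP-D3(BJ)/def2-SVP in the gas phase, in electronic energy, between the separate, relaxed molecules of the two sides. After these comes a reaction energy of -30.4 kcal/mol at B3LYP-D3(BJ)/6-31G(d)//B3LYP-D3(BJ)/def2-SVP in the gas phase, in electronic energy, between the separate, relaxed molecules of the two sides, and then a reaction energy of -33.3 kcal/mol at PBE0-D3(BJ)/def2-TZVP//B3LYP-D3(BJ)/def2-SVP in the gas phase, in electronic energy, between the separate, relaxed molecules of the two sides. Closing the series stands a reaction energy of -29.4 kcal/mol at ωB97X-D/def2-TZVP//B3LYP-D3(BJ)/def2-SVP in the gas phase, in electronic energy, between the separate, relaxed molecules of the two sides.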